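`CC[n:2]1[n:7][n:9][c:1](-c2ccccc2)[n:3]1`

An ethyl group sits on N2 of the ring and a phenyl group sits on C1, and these are the two substituents of `CC[n:2]1[n:7][n:9][c:1](-c2ccccc2)[n:3]1`. The reaction as drawn is `CC[n:2]1[n:7][n:9][c:1](-c2ccccc2)[n:3]1>>CC[N-:2][N+:3]#[C:1]c1ccccc1.[N:7]#[N:9]`. As drawn, from left to right, this step is a loss of dinitrogen from a 2,5-disubstituted tetrazole to a nitrile imine.

Going round the five-membered ring from the ethyl-bearing atom, the members are N2, N7, N9, C1 and N3, and N3 is bonded back to N2. That gives four ring nitrogens and one ring carbon. N3, N7 and N9 carry no substituent. The ethyl-bearing nitrogen has N3 on one side and N7 on the other. The phenyl-bearing carbon has N9 on one side and N3 on the other. N7 and N9 are neighbours, and they form the stretch of the ring between N2 and C1. The methylene end of the ethyl group is the carbon bonded to N2, and one carbon of the phenyl group is bonded to C1. Neither group has a bond that changes in this step.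

Two bonds break: C1-N9 and N2-N7. Each of them ties the pair N7 and N9 to the rest of the ring, so that pair leaves as `[N:7]#[N:9]`, with N7-N9 drawn as a triple bond. What stays behind is the open chain `CC[N-:2][N+:3]#[C:1]c1ccccc1`. In this chain C1-N3 is drawn as a triple bond, and N3 bears a formal positive charge. N2 bears a formal negative charge and keeps its ethyl group, and C1 keeps its phenyl group.

Electronic energies in the gas phase, barriers from the minimum at the reactant end of the path; both levels on geometries from B3LYP-D3(BJ)/def2-SVP. This step's barrier is 44.2 kcal/mol at B3LYP-D3(BJ)/def2-SVP and 40.5 kcal/mol at B3LYP-D3(BJ)/def2-TZVP: it moves by -3.7 kcal/mol. Eight of ten of the 40 steps of its class computed alike show a move between -3.6 kcal/mol and -3.3 kcal/mol, with a median of -3.4 kcal/mol: this step lies under the lower end of that span. What to allow for on a next step of this class computed alike: 0.2 kcal/mol around the barrier at B3LYP-D3(BJ)/def2-SVP with the class's median added, as in eight of ten or more of these steps. Tried on this step: 40.8 kcal/mol expected, 40.5 kcal/mol found at B3LYP-D3(BJ)/def2-TZVP: off by 0.3 kcal/mol, outside the allowance.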